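`N=[C:1]=[N:2][CH:8]=[CH2:4]`

Start with the ring of atoms in which the bonds change: C1, N2, C8 and C4, the four reacting atoms that make up the ring at the saddle point. Now look at where they sit in the reactant `N=[C:1]=[N:2][CH:8]=[CH2:4]`. It is an open chain. C4 is the methylene end of a vinyl group, C8 is its neighbour, N2 joins C8 to C1, and C1 carries a further nitrogen with one hydrogen on it.

What has to happen to reach `[H]/N=[C:1]1\[N:2]=[CH:8][CH2:4]1`? Read it off the two drawings. C4-C1 forms, and that is the only new bond. C8-C4 drops to a single bond. C8-N2 rises to a double bond. N2-C1 drops to a single bond. The outer nitrogen keeps its double bond to C1 and its hydrogen. The product as drawn is a ring of four atoms with that imine group outside it.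

That is all you can take from the structures. How high is the saddle point above the open chain? Does the closed product lie above or below the reactant? And how does the answer depend on the level that you ask? Any of this needs a convention. Here it is, said one time: barriers are counted from the minimum at the reactant end of the path; unless something else is named they are given in electronic energy, in the gas phase, at B3LYP-D3(BJ)/def2-SVP.

Take the geometry's own level to begin with. The closure has a barrier in electronic energy above the minimum at the reactant end of the path at B3LYP-D3(BJ)/def2-SVP in the gas phase that comes to 45.6 kcal/mol. Between open chain and closed product there is a 13.8 kcal/mol reaction energy in electronic energy between the minima at the two ends of the path at B3LYP-D3(BJ)/def2-SVP in the gas phase.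

Next, keep those optimised structures and ask a second level. The computed result is a barrier in electronic energy above the minimum at the reactant end of the path at M06-2X/def2-TZVP//B3LYP-D3(BJ)/def2-SVP in the gas phase that comes to 44.1 kcal/mol. How does that stand against the starting value? Set against B3LYP-D3(BJ)/def2-SVP, M06-2X/def2-TZVP//B3LYP-D3(BJ)/def2-SVP lowers the barrier, counted from the minimum at the reactant end of the path, by 1.5 kcal/mol, both in electronic energy in the gas phase. For the two ends of the path you get a 10.4 kcal/mol reaction energy in electronic energy between the minima at the two ends of the path at M06-2X/def2-TZVP//B3LYP-D3(BJ)/def2-SVP in the gas phase.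

Now the third level, again as single points. Here you find a barrier in electronic energy above the minimum at the reactant end of the path at ωB97M-V/def2-TZVP//B3LYP-D3(BJ)/def2-SVP in the gas phase that comes to 41.8 kcal/mol. It comes with a 7.2 kcal/mol reaction energy in electronic energy between the minima at the two ends of the path at ωB97M-V/def2-TZVP//B3LYP-D3(BJ)/def2-SVP in the gas phase. And the shift? Set against B3LYP-D3(BJ)/def2-SVP, ωB97M-V/def2-TZVP//B3LYP-D3(BJ)/def2-SVP lowers the barrier, counted from the minimum at the reactant end of the path, by 3.9 kcal/mol, both in electronic energy in the gas phase.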